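A: Take `C[Si:1](C)(C)[C:7](c1ccoc1)=[O:2]>>C[Si:1](C)(C)[O:2][C:7]c1ccoc1`. The forecaster thought at once of a bridge: Si1 would sit bound to C7 and O2 in a three-membered arrangement.

B: What exactly is drawn there?

A: On the left, Si1 carries three methyl groups and is bound to C7. C7 also bears O2, by a double bond, and a furan ring at its three-position. On the right, Si1 is bound to O2, and C7 has O2 and the ring as its two neighbours. Si1-C7 breaks, Si1-O2 forms, and C7-O2 drops to a single bond.

A: The step drawn here, read from left to right, is a 1,2-shift of silicon from carbon to oxygen in an acylsilane.

B: How did the forecaster read the right-hand side?

A: It reasoned that the electron pair of the departing bond would stay on carbon. It also reasoned that a lone pair on O2 would be recruited for the new bond. The forecaster concluded that the product would be a singlet carbene at C7.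

B: What should that mean for the energy?

A: The forecaster argued that even a carbene with an oxygen beside it would lie well above the reactant.

B: Would anything ease the climb?

A: The furan ring should lower the barrier somewhat, since it should spread out the empty orbital developing at C7. The three methyl groups should make silicon a willing migrating group.

B: And what would stand against that?

A: The forecaster judged that breaking the bond to carbon and building the bridge would cost a lot. It expected the strength of the new silicon-oxygen bond to keep the product from lying excessively high. From that balance the forecaster inferred a figure for the barrier.

B: What would the bonds look like at the top?

A: It expected Si1-C7 to be stretched there, and Si1-O2 should be already fairly advanced.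

B: And the character of the transition state?

A: The forecaster reasoned that an uphill step should give a transition state resembling the product, so it judged the transition state late.

B: Good. Now the calculation. What are the terms?

A: Unless something else is named, an energy here is an electronic energy at ωB97M-V/def2-TZVP on geometries from B3LYP-D3(BJ)/def2-SVP in the gas phase, and a barrier is counted from the reactant at its lowest located minimum.

B: How high does the step go?

A: Keeping the structures of the saddle point and of the minima on both sides as B3LYP-D3(BJ)/def2-SVP gave them, the barrier in electronic energy above the reactant at its lowest located minimum in the gas phase is 36.2 kcal/mol at B3LYP-D3(BJ)/def2-SVP, 32.5 kcal/mol at B3LYP/6-31G(d), 35.6 kcal/mol at PBE0-D3(BJ)/def2-SVP, 36.0 kcal/mol at ωB97X-D/def2-SVP and 29.5 kcal/mol at ωB97M-V/def2-TZVP.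

A: The blind forecast of 29.0 kcal/mol for the barrier in electronic energy above the reactant at its lowest located minimum at ωB97M-V/def2-TZVP//B3LYP-D3(BJ)/def2-SVP in the gas phase was 0.5 kcal/mol too low, which counts as a hit.

B: And where does the path end?

A: The calculation arrives at a reaction energy in electronic energy between the separate, relaxed molecules of the two sides at ωB97M-V/def2-TZVP//B3LYP-D3(BJ)/def2-SVP in the gas phase that comes to 22.4 kcal/mol.

B: Does anything stand between the two ends?

A: The path runs in one stage.

B: Then the geometry. What of the bond to carbon?

A: The optimised structures have Si1-C7 at 1.94 Å at the reactant end of the path, then Si1-C7 at 2.03 Å at the transition state.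

A: The forecast of 2.25 Å for Si1-C7 was 0.22 Å too long.

B: And the bond to oxygen?

A: Here the computed geometry gives Si1-O2 at 1.88 Å.

A: The forecast of 1.90 Å for Si1-O2 was 0.02 Å too long, which counts as a hit.

B: Where does that bond finish?

A: The path closes with Si1-O2 at 1.74 Å at the product end of the path.

B: Lengths are one measure. What about the electrons?

A: The charges are IAO charges and the bond orders are of Wiberg's kind, in the IAO basis, at B3LYP-D3(BJ)/def2-SVP.

B: Where does the charge sit, atom by atom? Begin with silicon.

A: The calculation has Si1 with a charge of 1.04 e at the reactant end of the path, and beside it Si1 with a charge of 1.23 e at the transition state.

B: The carbon?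

A: That atom shows C7 with a charge of 0.11 e at the reactant end of the path, and beside it C7 with a charge of 0.01 e at the transition state.

B: And the oxygen?

A: Here stand O2 with a charge of -0.41 e at the reactant end of the path and O2 with a charge of -0.48 e at the transition state.

B: How far have the bonds come?

A: The computed saddle point carries a bond order of 0.41 for Si1-O2 and a bond order of 0.50 for Si1-C7, along with a bond order of 1.54 for C7-O2.

A: Si1-O2 has made 57% of its change in bond order, and Si1-C7 has made 42% of its change in bond order.

A: At the transition state, Si1-C7 is less advanced than Si1-O2.

A: On average the two forming and breaking bonds stand at 50% of their change in bond order at the transition state.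

A: The two bonds share a synchronicity of 0.85 at the transition state.

B: So what is the character of this transition state?

A: The blind forecast that the transition state would be late does not hold: the transition state is central.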